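`Br[C:1]([CH:5]=[CH2:7])=[CH2:6].COC[C:9](C)=[S:3]`

What does putting a cyclopropyl group in place of the methoxymethyl group on C9 do to this ring closure between a bromine-bearing diene and a thioketone?

Notes to self, starting from the drawing. The methoxymethyl reaction is `Br[C:1]([CH:5]=[CH2:7])=[CH2:6].COC[C:9](C)=[S:3]>>COC[C@:9]1(C)[CH2:6][C:1](Br)=[CH:5][CH2:7][S:3]1`. The diene in both reactions is `C=CC(=C)Br`. The methoxymethyl partner is `COC[C:9](C)=[S:3]`, and the cyclopropyl partner is `C[C:9](=[S:3])C1CC1`. Both partners carry a methyl group on C9, and the one change is the other group on that carbon.

Where does the change sit? Directly on a reacting atom. Two bonds form: C6-C9 and C7-S3. The product ring has six atoms: C9, C6, C1, C5, C7 and S3. In the drawing, C6-C1 and C5-C7 drop to single bonds, C1-C5 rises to a double bond, and C9-S3 drops to a single bond. The varied group stays on C9 throughout.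

Open questions: what happens to the barrier, what does each transition state look like, and where does each reaction end?

Energies now. The level is ωB97M-V/def2-TZVP//B3LYP-D3(BJ)/def2-SVP in the gas phase, the energies are given in electronic energy and a barrier is counted from the separated molecules, unless something else is named. For the barrier itself, from the methoxymethyl member to the cyclopropyl member the barrier in electronic energy above the separated molecules at ωB97M-V/def2-TZVP//B3LYP-D3(BJ)/def2-SVP in the gas phase goes up by 3.4 kcal/mol, from 11.4 kcal/mol to 14.8 kcal/mol.

On to the transition states, one member at a time. The methoxymethyl member's transition state has a ring of six reacting atoms, exo by its methoxymethyl group; the cyclopropyl member's has a ring of six, exo by its cyclopropyl group.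

Before I write anything about bond progress: by bond order is meant the Wiberg bond order in the IAO basis, by charge the IAO charge, at B3LYP-D3(BJ)/def2-SVP. The bond to ask about at the outset is C6-C9, formed at the carbon that carries the group. The next one is C7-S3, at the sulfur end of the ring. How far has each come in the two members? And what charge sits on the four atoms of these bonds? The two members are about the same in the share of its change in bond order that C6-C9 has made, the share of its change in bond order that C7-S3 has made, the charge on C6, the charge on C7, the charge on C9 and the charge on S3, all at the transition state. Looking at the cyclopropyl member alone, at the transition state of the cyclopropyl member, C6-C9 and C7-S3 are about equally far along. As for position along the path, the transition state is early in both members.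

Where does each reaction end? For the two ring products, the reaction energy in electronic energy between the separate, relaxed molecules of the two sides at ωB97M-V/def2-TZVP//B3LYP-D3(BJ)/def2-SVP in the gas phase for the cyclopropyl member, -36.9 kcal/mol, is higher than that for the methoxymethyl member, -43.8 kcal/mol.

One more line for these notes, on how the barriers look at the level used for the geometries: the barrier in electronic energy above the separated molecules at B3LYP-D3(BJ)/def2-SVP in the gas phase for the methoxymethyl member, 4.1 kcal/mol, is lower than that for the cyclopropyl member, 8.0 kcal/mol.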